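`COC(=O)[CH:8]=[N+:2]=[N-:6].Fc1ccccc1C[C:1]#[CH:4]`

What barrier does each of eight alkyne partners meet when it closes a ring with one diazo ester, and which other quantity changes from member to member along with that barrier?

One position varies: the group on the methylene attached to the alkyne carbon C1. Eight groups are tried there: propyl, 2-fluorophenyl, 3-fluorophenyl, 4-fluorophenyl, 2-chlorophenyl, 4-chlorophenyl, 4-bromophenyl and pentafluorophenyl.

All eight members share one diazo partner, `COC(=O)C=[N+]=[N-]`, and one kind of change, drawn here for the 2-fluorophenyl member: `COC(=O)[CH:8]=[N+:2]=[N-:6].Fc1ccccc1C[C:1]#[CH:4]>>COC(=O)[C@H:8]1[N:2]=[N:6][CH:4]=[C:1]1Cc1ccccc1F`. In the diazo partner, C8 bears a hydrogen and the ester group, N2 is the central nitrogen and N6 the terminal one. In the alkyne, C1 bears the methylene and C4 bears a hydrogen. Two bonds form, C8-C1 and N6-C4, and the reacting atoms form a ring of five atoms: C8, N2, N6, C4 and C1. As drawn, C8-N2 drops to a single bond and C1-C4 drops to a double bond. In the product, N2 and N6 are joined by a double bond, and C8 keeps its hydrogen and its ester group.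

The varied group stands outside that ring, with the methylene between it and C1. The drawn structures sort the members into four groups. The propyl member has an open chain and no ring at this position. Three members carry a halogen on the ring carbon opposite the one bearing the methylene: 4-fluorophenyl, 4-chlorophenyl and 4-bromophenyl. Three carry a single halogen closer to the methylene: 2-fluorophenyl and 2-chlorophenyl on the neighbouring ring carbon, 3-fluorophenyl one carbon further round. The pentafluorophenyl member has fluorine on all five free ring carbons.

How high are the barriers, then, and how do neighbours in these groups compare? For the energies, unless the sentence names something else, read every energy as electronic energy at ωB97M-V/def2-TZVP on geometries from B3LYP-D3(BJ)/def2-SVP in the gas phase and every barrier as measured from the complex of the two partners. Fluorine at two ring places comes in the opening pair: the barrier in electronic energy above the complex of the two partners at ωB97M-V/def2-TZVP//B3LYP-D3(BJ)/def2-SVP in the gas phase for the 2-fluorophenyl member, 26.0 kcal/mol, and that for the 4-fluorophenyl member, 25.8 kcal/mol, are about the same. Turning to the two heavier halogens opposite the methylene, the barrier in electronic energy above the complex of the two partners at ωB97M-V/def2-TZVP//B3LYP-D3(BJ)/def2-SVP in the gas phase for the 4-bromophenyl member, 26.0 kcal/mol, and that for the 4-chlorophenyl member, 25.8 kcal/mol, are about the same. Next, the chlorine beside the methylene is set against the open chain: the barrier in electronic energy above the complex of the two partners at ωB97M-V/def2-TZVP//B3LYP-D3(BJ)/def2-SVP in the gas phase for the 2-chlorophenyl member, 24.9 kcal/mol, and that for the propyl member, 25.6 kcal/mol, are about the same. The two remaining rings stand side by side as well: the barrier in electronic energy above the complex of the two partners at ωB97M-V/def2-TZVP//B3LYP-D3(BJ)/def2-SVP in the gas phase for the pentafluorophenyl member, 26.6 kcal/mol, and that for the 3-fluorophenyl member, 25.8 kcal/mol, are about the same. Over all eight members, the calculation gives a range of 1.7 kcal/mol between the lowest and the highest value of the barrier in electronic energy above the complex of the two partners at ωB97M-V/def2-TZVP//B3LYP-D3(BJ)/def2-SVP in the gas phase in the series. Energies taken straight from the geometry optimisations come with a range of 2.0 kcal/mol between the lowest and the highest value of the barrier in electronic energy above the complex of the two partners at B3LYP-D3(BJ)/def2-SVP in the gas phase in the series.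

Which other quantity moves along with these barriers? The reaction energy is the place to begin, group by group. The two members with a halogen beside the methylene have a reaction energy of -43.0 kcal/mol in electronic energy between the minima at the two ends of the path at ωB97M-V/def2-TZVP//B3LYP-D3(BJ)/def2-SVP in the gas phase for the 2-chlorophenyl member and a reaction energy of -41.9 kcal/mol in electronic energy between the minima at the two ends of the path at ωB97M-V/def2-TZVP//B3LYP-D3(BJ)/def2-SVP in the gas phase for the 2-fluorophenyl member. The two single-fluorine rings still open have a reaction energy of -41.5 kcal/mol in electronic energy between the minima at the two ends of the path at ωB97M-V/def2-TZVP//B3LYP-D3(BJ)/def2-SVP in the gas phase for the 4-fluorophenyl member and a reaction energy of -41.4 kcal/mol in electronic energy between the minima at the two ends of the path at ωB97M-V/def2-TZVP//B3LYP-D3(BJ)/def2-SVP in the gas phase for the 3-fluorophenyl member. Bromine and chlorine opposite the methylene come with a reaction energy of -41.9 kcal/mol in electronic energy between the minima at the two ends of the path at ωB97M-V/def2-TZVP//B3LYP-D3(BJ)/def2-SVP in the gas phase for the 4-bromophenyl member and a reaction energy of -42.1 kcal/mol in electronic energy between the minima at the two ends of the path at ωB97M-V/def2-TZVP//B3LYP-D3(BJ)/def2-SVP in the gas phase for the 4-chlorophenyl member. The open chain and the fully substituted ring have a reaction energy of -41.9 kcal/mol in electronic energy between the minima at the two ends of the path at ωB97M-V/def2-TZVP//B3LYP-D3(BJ)/def2-SVP in the gas phase for the propyl member and a reaction energy of -42.6 kcal/mol in electronic energy between the minima at the two ends of the path at ωB97M-V/def2-TZVP//B3LYP-D3(BJ)/def2-SVP in the gas phase for the pentafluorophenyl member.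

How far have the two new bonds come at the saddle point? Here bond orders are Wiberg bond orders in the IAO basis and charges are IAO charges, at B3LYP-D3(BJ)/def2-SVP. As for the place of the saddle point on the path, the transition state is early in all eight members. Taking the new bonds one at a time, C8-C1 has covered 31% of the way to its product bond order at the transition state of the 2-fluorophenyl member, and N6-C4 has covered 28% of the way to its product bond order. For the open chain, at the transition state of the propyl member, C8-C1 and N6-C4 are about equally far along. Among the rings, at the transition state of the pentafluorophenyl member, C8-C1 and N6-C4 are about equally far along.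

What about the charge on C4, the alkyne carbon that bonds to N6? The calculation puts a charge of -0.25 e on C4 at the transition state of the propyl member beside a charge of -0.23 e on C4 at the transition state of the pentafluorophenyl member. The two remaining rings to compare here carry a charge of -0.24 e on C4 at the transition state of the 3-fluorophenyl member and a charge of -0.23 e on C4 at the transition state of the 2-chlorophenyl member.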